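`CC(C)(C)/[CH:1]=[CH:9]/[CH2:4][SiH:5](C)C>>CC(C)(C)[C@H:1]([SiH:5](C)C)[CH:9]=[CH2:4]`

`C[SiH:5](C)[CH2:4]/[CH:9]=[CH:1]/c1cccc(F)c1>>C[SiH:5](C)[C@H:1](c1cccc(F)c1)[CH:9]=[CH2:4]`

Read from left to right, both reactions drawn here are of one class: each is a 1,3-silyl shift of an allylsilane.

The two structures differ at one position: the group on C1 is tert-butyl in the tert-butyl member and 3-fluorophenyl in the 3-fluorophenyl member. Each reactant carries a carbon-carbon double bond between C1 and C9. C9 is joined to the methylene carbon C4, and C4 carries Si5, a silicon atom that bears two methyl groups and one hydrogen. The drawn change is the same in both reactions. Si5-C1 forms and Si5-C4 breaks, so the silicon passes from one end of the three-carbon chain to the other. C9-C1 drops to a single bond, and C4-C9 rises to a double bond. The varied group thus stands directly on an atom that gains a bond. In the tert-butyl member it is attached through a quaternary carbon bearing three methyl groups; in the 3-fluorophenyl member it is attached through a carbon of a benzene ring, with fluorine on the ring carbon meta to that point. Each product has C1 bonded to the varied group, one hydrogen, the dimethylsilyl group and a vinyl group made up of C9 and C4, with C4 as its terminal methylene.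

One set of geometries, from the gas phase, serves both media; two barriers that lie 1.0 kcal/mol or less apart count as too close to call; the zero of both barriers is the reactant at its lowest located minimum; the numbers compared are electronic energies at B3LYP-D3(BJ)/def2-SVP.

The barriers in the gas phase are 52.1 kcal/mol for the tert-butyl member and 47.9 kcal/mol for the 3-fluorophenyl member; the gap is 4.2 kcal/mol, and the lower barrier is the 3-fluorophenyl member's.

The tert-butyl member comes to a barrier of 51.9 kcal/mol in a conductor-like polarizable continuum model of toluene, the 3-fluorophenyl member to one of 47.1 kcal/mol, a gap of 4.8 kcal/mol with the 3-fluorophenyl member as the lower.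

From the gas phase to the conductor-like model of toluene the tert-butyl member's barrier moves by -0.2 kcal/mol and the 3-fluorophenyl member's by -0.8 kcal/mol; taken as the 3-fluorophenyl member's barrier less the tert-butyl member's, the gap is -4.2 kcal/mol in the gas phase and -4.8 kcal/mol in the conductor-like model of toluene, a move of 0.6 kcal/mol.

Across 245 counted pairs of 186 reactions in this class, barriers move by 0.6 kcal/mol in the median, gaps by 0.2 kcal/mol, each taken without its sign; in eight of ten pairs the gap moves by 0.5 kcal/mol at most; the order that is called in the gas phase, in 158 pairs, stands in the conductor-like model of toluene in 154, is turned round in none and is too close to call in 4; this pair is among those counted.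

Should a further pair of this class come up, the estimate of the gap in the conductor-like model of toluene is the gap in the gas phase, to within 0.5 kcal/mol in eight cases of ten; a barrier by itself moves by 0.6 kcal/mol in the median, at least twice as far as a gap (0.2 kcal/mol); none of these numbers says how accurate the continuum model is.

This pair's gap moves by 0.6 kcal/mol, beyond the allowance of 0.5 kcal/mol; and the order stands: the lower barrier is the 3-fluorophenyl member's in the gas phase and in the conductor-like model of toluene.

How often such an estimate holds was counted on some computed cases of the class; for further cases it may hold less often.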